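`[Pd+:3]<-1(<-[P:2](CC[P:4]1(C(C)C)C(C)C)(C(C)C)C(C)C)[C@@H:6](C(=O)OC)[CH2:1]c1ccc(cc1)C1[C@H](C)Oc2ncnc(c2N=1)N`

Start with the organic partner: a chain whose C6 carries a methyl ester and is bonded to Pd3, while its neighbour C1 carries a benzene ring. At the far end of that ring sits a pyrimidine with an amino group, fused to a ring that holds an oxygen, a nitrogen and a carbon with a methyl group. Here is the step: `[Pd+:3]<-1(<-[P:2](CC[P:4]1(C(C)C)C(C)C)(C(C)C)C(C)C)[C@@H:6](C(=O)OC)[CH2:1]c1ccc(cc1)C1[C@H](C)Oc2ncnc(c2N=1)N>>[PdH+:3]<-1<-2(<-[CH:6](C(=O)OC)=[CH:1]1c1ccc(C3=Nc4c(N)ncnc4O[C@H]3C)cc1)<-[P:2](C(C)C)(CC[P:4]2(C(C)C)C(C)C)C(C)C` What happens here is the loss of a beta hydrogen from a cationic palladium alkyl to the metal. What else sits on the metal? In the starting complex Pd3 bears bis(diisopropylphosphino)ethane. It is not drawn, but at the start H1 and C1 are already held by Pd3, an agostic contact. To read the picture, note this: arrows mark atoms through which ligands lend electrons to the metal, and arrows from neighbouring carbons stand for one side-on hold. As drawn, Pd3-H1 forms, and C1-H1 breaks; C1 joins Pd3 as part of the bound alkene. The whole bears a single positive charge in all, with no counterion. Energies and coordinates are those of a neural network potential, OrbMol v2.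

A forecaster, given a note on the starting form, the drawing and the kind of step but no number, reasoned that the hydrogen already leaning on the metal meant much of the work was done, leaving a short slide of H1 onto palladium while C6 and C1 closed into a side-on alkene. The forecaster judged that the chelating diphosphine, with its bulky isopropyl groups and small bite, kept the square plane rigid and left just enough room, so that no ligand needed to leave. The cationic charge, in this reading, made the metal hungry for electrons and favoured the agostic hold, while the benzylic position at C1 helped the carbon let go of its hydrogen and the aryl ring went on to conjugate with the new alkene. The ester on C6 was thought to pull the other way, leaving an electron-poor alkene that gave less to the cation, though it accepted some electrons back from the metal. The forecaster also saw a hydride placed opposite a phosphorus, a strained pairing of strong donors, and a substituted alkene pressing on the isopropyl groups. From all this the forecaster settled on a low barrier and a mildly uphill step, with palladium preferring the agostic form to a true hydride alkene complex. The saddle was pictured as late, with Pd3-H1 almost a full hydride bond and C1-H1 largely broken.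

What did the calculation find for H1? In the reactant form C1-H1 is 1.19 Å, at the transition state 1.71 Å. The guess of 1.52 Å for C1-H1 at the transition state came out 0.19 Å too short. At the transition state Pd3-H1 is 1.58 Å, in the product form 1.57 Å. The forecast of 1.61 Å for Pd3-H1 at the saddle lay 0.03 Å too long. Now watch the carbons. Pd3-C1 is 2.31 Å in the reactant form and 2.29 Å at the saddle point. Pd3-C6 is 2.07 Å in the reactant form, 2.18 Å at the saddle point and 2.29 Å in the product form. C6-C1 is 1.50 Å in the reactant form, 1.41 Å at the saddle and 1.37 Å in the product form. The bound alkene ends with its two groups on opposite sides of the double bond. Then turn to the phosphorus atoms. Pd3-P4 runs from 2.27 Å in the reactant form to 2.34 Å at the saddle and to 2.38 Å in the product form. At the transition state Pd3-P2 stands at 2.28 Å; it is 2.33 Å in the reactant form and 2.25 Å in the product form. The angle P2-Pd3-H1 moves from 85° in the transition state to 75° in the product form. At the start C6 stands across Pd3 from P2, at the end the former H1 from P4; rearranged forms were not computed.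

OrbMol v2 approximates ωB97M-V/def2-TZVPD; a small network taught at that level on like steps corrected its electronic energies. Now to the energies. Counting starts at the first minimum, in gas-phase electronic energy, save where noted. The step passes through a saddle point 5.9 kcal/mol above the start in electronic energy. A single starting conformer underlies the barrier. For the barrier in electronic energy the forecast was 5.5 kcal/mol, 0.4 kcal/mol too low. The end lies 4.1 kcal/mol above the start in electronic energy. The forecast of 3.5 kcal/mol for end minus start in electronic energy lay 0.6 kcal/mol too low. One barrier of the step, forward or back, is near the error of the method. Zero-point energy is left out of the electronic energies, and a hydrogen moves in this step. What happens once heat and entropy enter? The computation shows a free energy barrier of 5.2 kcal/mol at 298 K and one atmosphere (low modes treated after Grimme). In free energy at 298 K the end lies at 4.1 kcal/mol against the start. The thermal terms stem from the uncorrected potential.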